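A forecaster was given the structures on both sides of one step, the bonds that change, the level and the medium. No number from the calculation was available, neither an energy nor a length. The step as drawn is `CC(N)(N)[N@+:7]1(N)[N-:1][N:8]1C>>CC(N)(N)[N:7](N)/[N:1]=[N:8]/C`.

What stands in the drawing? The reactant holds a three-membered ring made only of nitrogen atoms. N7 carries the positive formal charge and N1 the negative one, while N8 bears a methyl group. Outside the ring, N7 also bears an amino group and a carbon with two amino groups and a methyl group. N7-N8 breaks, and N1-N8 rises to a double bond. The ring opens to a chain of three nitrogen atoms with N1 in the middle, and the product has no formal charges.

What should such a step do? The forecaster reasoned that the lone pair on N1 would push toward N8 as N7-N8 stretches. It reasoned that both formal charges would vanish in one concerted event. The forecaster thought the groups on N7 would ease the departure of the bond. It judged N7-N8 to be a weak bond and the new double bond a strong one. Little should have to rotate or reorganize. The forecaster concluded that so exothermic an opening should reach its transition state early. The breaking bond should then be stretched only modestly beyond its ring value, and the barrier should be low.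

How does the energy run? What follows is electronic energy at ωB97M-V/def2-TZVP on geometries from B3LYP-D3(BJ)/def2-SVP in the gas phase wherever nothing else is named, with each barrier counted from the minimum at the reactant end of the path. The path runs in one stage. The calculation sets the whole step at a reaction energy in electronic energy between the minima at the two ends of the path at ωB97M-V/def2-TZVP//B3LYP-D3(BJ)/def2-SVP in the gas phase that comes to -63.9 kcal/mol. The climb on this path comes out as a barrier of 17.9 kcal/mol in electronic energy above the minimum at the reactant end of the path at ωB97M-V/def2-TZVP//B3LYP-D3(BJ)/def2-SVP in the gas phase. The blind forecast of 8.0 kcal/mol for the barrier in electronic energy above the minimum at the reactant end of the path at ωB97M-V/def2-TZVP//B3LYP-D3(BJ)/def2-SVP in the gas phase was 9.9 kcal/mol too low.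

How far does the breaking bond stretch? The optimised structures have N7-N8 at 1.45 Å at the reactant end of the path and N7-N8 at 1.78 Å at the transition state. On this distance, the forecast of 1.85 Å for N7-N8 was 0.07 Å too long, which counts as a hit.

Where does the charge sit on the two ring atoms of that bond? Charges are IAO charges and bond orders are Wiberg bond orders in the IAO basis, at B3LYP-D3(BJ)/def2-SVP. N7 carries a charge of 0.26 e on N7 at the reactant end of the path and a charge of 0.16 e on N7 at the transition state. N8 carries a charge of -0.17 e on N8 at the reactant end of the path and a charge of -0.17 e on N8 at the transition state.

How far along the path does the saddle point lie? The two bonds in play stand at an N7-N8 bond order of 0.58 and an N1-N8 bond order of 1.15. N7-N8 has covered 44% of the way to its product bond order. The blind forecast that the transition state would be early does not hold: the saddle point is central.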